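`CCC[C@@:3]1(C)[CH2:2][C:7](=O)[O:6]1>>CCC[C:3](C)=[CH2:2].O=[C:7]=[O:6]`

`CC(=O)c1ccc([C@:3]2(C)[CH2:2][C:7](=O)[O:6]2)cc1>>CC(=O)c1ccc([C:3](C)=[CH2:2])cc1.O=[C:7]=[O:6]`

The pair shown is made of two reactions of a single class: each time, from left to right as drawn, a loss of carbon dioxide from a beta-lactone ([2+2] cycloreversion to an alkene).

Note to self: the single change between the two is the group on C3, a propyl chain in the propyl member and a 4-acetylphenyl group in the 4-acetylphenyl member. Left-hand side, each time: one molecule, a beta-lactone with a four-membered ring. Ring atoms, going round: C3, C2, C7, O6. C3 carries the varied group and a methyl group, C2 is a methylene carbon, C7 is the carbonyl carbon. Right-hand side, each time: two separate molecules, an alkene and carbon dioxide. The alkene holds C2 and C3; carbon dioxide holds C7, O6 and the old carbonyl oxygen.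

Same bond changes in both members. C2-C7 breaks and C3-O6 breaks, so the ring opens into two fragments. C2-C3 rises to a double bond, and O6-C7 rises to a double bond. No new connection between atoms appears on the right.

Now the varied group. In both members it stands directly on C3, one of the atoms whose bonds change: a ring carbon on the left, an alkene carbon on the right. The propyl chain is attached through its end carbon, and its other two carbons lie further off. The 4-acetylphenyl group is attached through a benzene ring carbon, and its acetyl group stands para to that carbon, further off again. Carbon dioxide carries none of the varied group.

Only the medium changes; the reaction energies stay electronic and at B3LYP-D3(BJ)/def2-SVP; structures are not part of the comparison: reactants and products are the gas-phase ones in both media; reaction energies are ranked with their signs, the more negative being the lower, and not ranked at 1.0 kcal/mol or less apart; one definition serves both members: right-hand side less left-hand side, taken between the separate, relaxed molecules of the two sides.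

The propyl member's reaction energy in the gas phase amounts to -6.1 kcal/mol, the 4-acetylphenyl member's to -8.7 kcal/mol: the 4-acetylphenyl member is lower in reaction energy by 2.6 kcal/mol.

For the reaction energy in a conductor-like polarizable continuum model of acetonitrile the calculation returns -2.6 kcal/mol for the propyl member and -6.2 kcal/mol for the 4-acetylphenyl member; the 4-acetylphenyl member's reaction energy is the lower of the two, by 3.6 kcal/mol.

On paper, the 4-acetylphenyl member's reaction forwards and the propyl member's backwards add up to an exchange, whose energy is the 4-acetylphenyl member's reaction energy less the propyl member's.

The step from the gas phase to the conductor-like model of acetonitrile changes the reaction energy of the propyl member by +3.5 kcal/mol and that of the 4-acetylphenyl member by +2.5 kcal/mol; the difference was -2.6 kcal/mol and becomes -3.6 kcal/mol: a change of 1.0 kcal/mol.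

The count for this class covers 196 pairs built from 106 reactions: the median sizes are 2.7 kcal/mol for the shift of a reaction energy and 0.6 kcal/mol for the change of a difference; in eight pairs out of ten the change stays at 1.0 kcal/mol or less; of 140 pairs with a lower member in the gas phase, that member is still the lower in the conductor-like model of acetonitrile in 120, the other one in none, and the call is too close in 20; this pair was itself counted for the class.

For one more pair from the class, the difference in the gas phase serves as the estimate in the conductor-like model of acetonitrile, to within 1.0 kcal/mol eight times out of ten; of the 140 ranked pairs the ranking survives in 120; for a single reaction energy the median shift is 2.7 kcal/mol: at least twice a difference's 0.6 kcal/mol; what is measured is the change of medium, not the error of the continuum model.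

Carried over unchanged, this pair's difference would be off by 1.0 kcal/mol, within the 1.0 kcal/mol allowed; in the gas phase as in the conductor-like model of acetonitrile, the lower reaction energy belongs to the 4-acetylphenyl member.

How often such an estimate holds was counted on some computed cases of the class; for further cases it may hold less often.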